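The 3-fluorophenyl member: `C/[N:8]=[CH:2]/[CH:1]=[C:4](/c1cccc(F)c1)[O:6][C:5](C)=O>>C[N:8](/[CH:2]=[CH:1]\[C:4](c1cccc(F)c1)=[O:6])[C:5](C)=O`

The pentafluorophenyl member: `C/[N:8]=[CH:2]/[CH:1]=[C:4](/c1c(F)c(F)c(F)c(F)c1F)[O:6][C:5](C)=O>>C[N:8](/[CH:2]=[CH:1]\[C:4](c1c(F)c(F)c(F)c(F)c1F)=[O:6])[C:5](C)=O`

The two reactions shown share their class: either one, taken from left to right as drawn, is a 1,5-shift of an acyl group from oxygen to nitrogen.

Same in both members: the labelled atoms N8, C2, C1, C4, O6 and C5, and every change of bonding among them. Noting that once here. Left-hand side, either member: N8 carries a methyl group and is double-bonded to C2; C2 is joined to C1; C1 is double-bonded to C4; C4 carries O6 and an aryl ring; O6 is bonded to C5, the carbonyl carbon of an acetyl group. Right-hand side, either member: the acetyl group stands on N8, and O6 is a ketone oxygen on C4. N8-C5 is the new bond, and O6-C5 breaks. In the drawing, N8-C2 drops to a single bond and C1-C4 drops to a single bond. C2-C1 rises to a double bond and C4-O6 rises to a double bond.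

The one changed group is the aryl ring on C4. The 3-fluorophenyl member has a single fluorine on that ring, meta to C4; the pentafluorophenyl member has fluorine on all five ring carbons open to substitution. On both sides of each reaction the ring stands on C4, itself an atom whose bonds change, next to C1 and O6. N8 and C5 lie further off.

The reaction energies compared are electronic ones, from the single level B3LYP-D3(BJ)/def2-SVP; in the solvent model no structure is relaxed again: reactants and products stand as optimised in the gas phase; lower means further towards the negative; at 1.0 kcal/mol or less apart, two reaction energies are too close to call; both reaction energies are defined alike: the difference between the reactant and the product, each at its lowest located minimum, with the left-hand side subtracted.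

The reaction energies in the gas phase are -12.4 kcal/mol (the 3-fluorophenyl member) and -9.9 kcal/mol (the pentafluorophenyl member); the two differ by 2.5 kcal/mol, with the 3-fluorophenyl member the lower.

The 3-fluorophenyl member's reaction energy in a conductor-like polarizable continuum model of acetonitrile amounts to -13.1 kcal/mol, the pentafluorophenyl member's to -12.2 kcal/mol, 0.9 kcal/mol from each other: no lower member is named.

The pentafluorophenyl member's reaction energy less the 3-fluorophenyl member's equals the energy of an exchange on paper, in which the pentafluorophenyl member's reaction runs forwards and the 3-fluorophenyl member's backwards.

From the gas phase to the conductor-like model of acetonitrile, -0.7 kcal/mol is the shift of the 3-fluorophenyl member's reaction energy and -2.3 kcal/mol that of the pentafluorophenyl member's; the difference between the two changes by 1.6 kcal/mol, from +2.5 kcal/mol to +0.9 kcal/mol.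

The count for this class covers 168 pairs built from 147 reactions: one reaction energy shifts by 2.0 kcal/mol and a pair's difference by 1.1 kcal/mol (median sizes); in eight pairs out of ten the difference changes by 2.2 kcal/mol at most; a lower member can be named in the gas phase in 107 pairs: in the conductor-like model of acetonitrile the same member is lower in 82, the other in 2, and the call is too close in 23; that count includes this pair.

Looking ahead to the next pair of this class, take the difference in the conductor-like model of acetonitrile to be its value in the gas phase: within 2.2 kcal/mol of that value eight times out of ten; in 82 of the 107 ranked pairs the lower member stays the same; one reaction energy alone shifts by 2.0 kcal/mol in the median, more than the 1.1 kcal/mol of a difference but short of double; the 2.2 kcal/mol reflects how the differences scatter, not how accurate the continuum model is.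

The rule, applied to this pair, misses by 1.6 kcal/mol, within the 2.2 kcal/mol allowed; the ranking that can be given in the gas phase, with the 3-fluorophenyl member lower, is too close to call in the conductor-like model of acetonitrile.

How often such an estimate holds was counted on some computed cases of the class; for further cases it may hold less often.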